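Look at what sits on the reacting atoms in `C[N-:8][N+:1]#[C:7]c1ccc(F)cc1.CO[C:5]#[C:3]C>>CO[c:5]1[c:7](-c2ccc(F)cc2)[n:1][n:8](C)[c:3]1C`. On the left-hand molecule, C7 carries the fluorophenyl ring, N8 carries a methyl group and the formal negative charge, and N1, between them, carries the formal positive charge. On the alkyne, C5 carries the methoxy group and C3 a methyl group. Which atoms join? Two bonds form, C7-C5 and N8-C3. So C5 and its methoxy group end up next to C7 and the fluorophenyl ring, while C3 and its methyl group end up next to N8 and its own methyl group. The chain C7, N1, N8 and the pair C5, C3 make up the ring of the product, and that ring has five atoms.

The step drawn here, read from left to right, is a 1,3-dipolar cycloaddition of a nitrile imine to an alkyne.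

Now for what the drawing leaves open. How high is the barrier? From which point do you count it? Does the number stay put when you change the method, or when you surround the molecules with a continuum? Take this convention from here on: unless something else is named, barriers are counted from the separated molecules and given in electronic energy, in the gas phase, at ωB97M-V/def2-TZVP//B3LYP-D3(BJ)/def2-SVP. On that footing, the calculation gives a barrier of 7.8 kcal/mol at ωB97M-V/def2-TZVP//B3LYP-D3(BJ)/def2-SVP in the gas phase, in electronic energy, above the separated molecules.

Where is your zero, though? You have two partners here, and they give you two places to stand: the separated molecules, or the complex that they form. Move your zero to that complex and you read a barrier of 14.3 kcal/mol at ωB97M-V/def2-TZVP//B3LYP-D3(BJ)/def2-SVP in the gas phase, in electronic energy, above the complex of the two partners. How far apart do the two zeros lie? Counted from the complex of the two partners the barrier in electronic energy at B3LYP-D3(BJ)/def2-SVP in the gas phase is 8.8 kcal/mol higher than counted from the separated molecules. The depth of the complex is no sharp number here: in a double-zeta basis close partners borrow each other's basis functions, and that lowers both the complex and the transition state by a few kcal/mol against the separated molecules.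

Back to the separated molecules, then, and on to the next question: what does a change of method do? Here are all five levels side by side: with the saddle point and the minima on both sides kept as optimised at B3LYP-D3(BJ)/def2-SVP, the barrier in electronic energy above the separated molecules in the gas phase comes to 4.1 kcal/mol at B3LYP-D3(BJ)/def2-SVP, 7.1 kcal/mol at B3LYP-D3(BJ)/def2-TZVP, 9.9 kcal/mol at M06-2X/def2-TZVP, 7.2 kcal/mol at ωB97X-D/def2-SVP and 7.8 kcal/mol at ωB97M-V/def2-TZVP. Now take the shifts one at a time. Set against B3LYP-D3(BJ)/def2-SVP, B3LYP-D3(BJ)/def2-TZVP//B3LYP-D3(BJ)/def2-SVP raises the barrier, counted from the separated molecules, by 3.0 kcal/mol; both barriers are in electronic energy in the gas phase. Next, set against B3LYP-D3(BJ)/def2-SVP, ωB97X-D/def2-SVP//B3LYP-D3(BJ)/def2-SVP raises the barrier, counted from the separated molecules, by 3.1 kcal/mol; both barriers are in electronic energy in the gas phase. Then, set against B3LYP-D3(BJ)/def2-SVP, M06-2X/def2-TZVP//B3LYP-D3(BJ)/def2-SVP raises the barrier, counted from the separated molecules, by 5.8 kcal/mol; both barriers are in electronic energy in the gas phase.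

And the surrounding medium? You have two solvents here, each treated with two continuum models. Going from the gas phase to a conductor-like polarizable continuum model of toluene at B3LYP-D3(BJ)/def2-SVP, in electronic energy, raises the barrier, counted from the separated molecules, by 1.3 kcal/mol. With the second model, going from the gas phase to the SMD (solvation model based on density) continuum model of toluene at B3LYP-D3(BJ)/def2-SVP, in electronic energy, raises the barrier, counted from the separated molecules, by 1.6 kcal/mol. For the other solvent, going from the gas phase to a conductor-like polarizable continuum model of acetonitrile at B3LYP-D3(BJ)/def2-SVP, in electronic energy, raises the barrier, counted from the separated molecules, by 2.3 kcal/mol. Its second model completes the set: going from the gas phase to the SMD (solvation model based on density) continuum model of acetonitrile at B3LYP-D3(BJ)/def2-SVP, in electronic energy, raises the barrier, counted from the separated molecules, by 2.3 kcal/mol.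

Where does the step lead? The path ends at the five-membered ring of `COc1c(-c2ccc(F)cc2)nn(C)c1C`. The step shows a reaction energy of -106.8 kcal/mol at B3LYP-D3(BJ)/def2-SVP in the gas phase, in electronic energy, between the minima at the two ends of the path. It also shows a reaction energy of -111.6 kcal/mol at ωB97M-V/def2-TZVP//B3LYP-D3(BJ)/def2-SVP in the gas phase, in electronic energy, between the minima at the two ends of the path.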